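Question: how high a barrier does a class of kindred reactions assign to the hydrogen shift in `CCNCC#N` before the case itself is treated, and where does the calculation then put it?

Answer. Start with the bonds. In the reactant `C[CH2:6][NH:4]CC#N` the hydrogen H6 sits on the carbon C6, and C6 is bonded directly to the nitrogen N4. In the product `C[CH-:6][NH2+:4]CC#N` the same hydrogen sits on N4. C6-H6 breaks, and N4-H6 forms. As drawn, the product carries a formal negative charge on C6 and a formal positive charge on N4, side by side. The three reacting atoms N4, H6 and C6 form a ring of three atoms at the transition state. Which other reactions change the same two bonds, and by what are they counted as one class?

What makes these reactions one class: N4-H6 forms, and C6-H6 breaks; one reactant molecule; the data set of Grambow, Pattanaik and Green, computed anew at B3LYP-D3(BJ)/def2-SVP. Nothing else is shared by rule. The numbers of the class are counted over 52 of the reactions of this class from the data set of Grambow, Pattanaik and Green that we have computed anew, drawn by lot, each with a path of our own that joins its two ends.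

How closely does such a card come to its own members when it is asked about them one by one? A word on the convention is needed here: energies are given in electronic energy at ωB97M-V/def2-TZVP//B3LYP-D3(BJ)/def2-SVP in the gas phase, unless something else is named, and a barrier is counted from the minimum at the reactant end of the path. The test over the members yields a mean absolute error of 7.1 kcal/mol for the card's own estimate of the barrier in electronic energy (the median of the other members), each member left out in turn. As a count of close calls, for 25% of the members the left-out estimate lies within two kcal/mol of the calculated barrier.

What is the anchor itself? It is a median barrier of the class of 75.6 kcal/mol in electronic energy above the minimum at the reactant end of the path. That number is a median; it is a statistic of the count and is something other than the barrier of the present reaction.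

What does the card say for the present reaction when this reaction is kept out of the count? Here the class card's estimate of 75.5 kcal/mol for the barrier in electronic energy above the minimum at the reactant end of the path at ωB97M-V/def2-TZVP//B3LYP-D3(BJ)/def2-SVP in the gas phase, made without this reaction, came out 10.2 kcal/mol too low. The estimate is a reading from the other members and is itself a statistic, with the reaction's own saddle point left untouched.

Now the case on its own terms. The located saddle point stands at a barrier of 85.7 kcal/mol in electronic energy above the minimum at the reactant end of the path at ωB97M-V/def2-TZVP//B3LYP-D3(BJ)/def2-SVP in the gas phase. How much of that climb is given back on the product side? The charge-separated product lies at a reaction energy of 70.0 kcal/mol in electronic energy between the minima at the two ends of the path at ωB97M-V/def2-TZVP//B3LYP-D3(BJ)/def2-SVP in the gas phase. As for the place of the saddle point on the path, this is a late transition state.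

The lengths come next. Where do the two changing bonds stand at the transition states of the class? For the forming bond the count gives a median N4-H6 length of 1.18 Å at the transition states of the class and a 10th-percentile N4-H6 length of 1.14 Å. For the breaking bond it gives a median C6-H6 length of 1.39 Å and a 90th-percentile C6-H6 length of 1.60 Å. Applied to this reaction, the class card's estimate of 1.19 Å for N4-H6 at the transition state, made without this reaction, came out 0.09 Å too long. For the other bond, the class card's estimate of 1.39 Å for C6-H6 at the transition state, made without this reaction, came out 0.12 Å too short. The optimised saddle point of this reaction has 1.10 Å for N4-H6 and 1.51 Å for C6-H6 at the transition state.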